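The question: given `O=C[C:4]#[N+:6][S-:2].CC[C:3]#[C:5]C(=O)OC>>CC[c:3]1[c:4](C=O)[n:6][s:2][c:5]1C(=O)OC`, which bonds change, how high is the barrier, and where along the path does the transition state lie?

The answer starts from the structures. In the left-hand molecule, C4 carries the formyl group and is joined by a triple bond to N6. N6 bears the formal positive charge and is bonded to S2, which bears the formal negative charge. In the second molecule, C3 carries the ethyl group and C5 carries the methyl ester group, and these two carbons are joined by a triple bond. The step drawn here, read from left to right, is a 1,3-dipolar cycloaddition of a nitrile sulfide to an alkyne.

The product is drawn with a five-membered ring of three carbons, one nitrogen and one sulfur. The ethyl group and the formyl group stand on neighbouring ring atoms, C3 and C4, and the ester group stands on C5, next to S2. Two bonds form, C4-C3 and S2-C5. C4-N6 and C3-C5 are drawn as triple bonds on the left and as ring bonds on the right.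

Three points stay open from the drawing alone: the height of the barrier, the place of the transition state on the path, and the way the two new bonds share the change. Answering them takes energies and bond orders, and these need a convention. Here, the level is B3LYP-D3(BJ)/def2-SVP in the gas phase and the energies are given in electronic energy, unless something else is named; a barrier is counted from the complex of the two partners. By bond order is meant the Wiberg bond order in the IAO basis.

Where does the transition state lie? The transition state comes at 22% of the stretch of the path in which the bonds change, and judged by how far the bond changes have come, the transition state is early.

How high is the barrier? The calculation gives a barrier of 15.3 kcal/mol in electronic energy above the complex of the two partners at B3LYP-D3(BJ)/def2-SVP in the gas phase. Beside it stands a barrier of 17.3 kcal/mol in electronic energy above the complex of the two partners at ωB97M-V/def2-TZVP//B3LYP-D3(BJ)/def2-SVP in the gas phase.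

The atoms to look at along the path are C4 and C3, and S2 and C5: at 22% of the stretch of the path in which the bonds change the electronic energy at B3LYP-D3(BJ)/def2-SVP in the gas phase is 15.3 kcal/mol above the complex of the two partners, with C4-C3 at 2.49 Å (bond order 0.17), S2-C5 at 2.68 Å (0.18).

Do the two new bonds change together or one after the other? At the transition state, S2-C5 and C4-C3 are about equally far along, and along the path the bonds change in one stage.

Where on the path is each new bond half changed? C4-C3 is half changed at 51% of the stretch of the path in which the bonds change, and S2-C5 is half changed at 51% of that stretch.

Then look again at C4-C3 and S2-C5: at 76% of the stretch of the path in which the bonds change the electronic energy at B3LYP-D3(BJ)/def2-SVP in the gas phase is 30.3 kcal/mol below the complex of the two partners, with C4-C3 at 1.66 Å (bond order 0.98), S2-C5 at 2.15 Å (0.88).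

The point at 76% of that stretch is not the path's end: its energy stands 46.9 kcal/mol above the minimum at the product end of the path. For the step as drawn, the calculation finds a reaction energy in electronic energy between the minima at the two ends of the path at B3LYP-D3(BJ)/def2-SVP in the gas phase that comes to -77.2 kcal/mol. This step's reaction energy is better taken from ωB97M-V/def2-TZVP, which on the same geometries gives -86.8 kcal/mol.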